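Look first at what sits on the reacting atoms, and take the ethoxy member as your drawing: `COC(=O)[CH:7]=[N+:4]=[N-:3].CCO[C:5]#[CH:6]>>CCO[C:5]1=[CH:6][C@@H:7](C(=O)OC)[N:4]=[N:3]1`. The diazo compound `COC(=O)[CH:7]=[N+:4]=[N-:3]` carries the ester group and one hydrogen on C7, and its chain runs C7, N4, N3. The alkyne `[CH:6]#[C:5]OCC` has a bare hydrogen on C6 and the ethoxy group on C5. Which bonds must change? C7-C6 forms and N3-C5 forms, so a ring of five atoms closes through C5, C6, C7, N4 and N3. All four members share this, and the diazo partner stays the same throughout. What varies? The group on C5, the carbon that bonds to N3. The methoxy member `[CH:6]#[C:5]OC` has oxygen on C5 as well, and you can pair it with the ethoxy member. The methyl member `[CH:6]#[C:5]C` and the isopropyl member `[CH:6]#[C:5]C(C)C` have carbon on C5, and in the isopropyl member that carbon bears two methyl groups.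

What would you forecast from these drawings alone? The forecaster reasoned that the ester on C7 would pull density out of the dipole, and that the alkyne would act as the donor. A better donor should then give a lower barrier. An alkoxy group should feed its lone pair straight into the triple bond, so the two alkynes with oxygen on C5 should have the lowest barriers. The forecaster judged that ethoxy would be a marginally stronger donor than methoxy, since its extra carbon should push a little more density onto oxygen. Alkyl groups should donate only weakly, so methyl and isopropyl would sit above both of these. The branched carbon of isopropyl would add cost beside C5 at the transition state, so the forecaster expected that isopropyl would have the highest barrier.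

Now to the calculation: energies are given in electronic energy at ωB97M-V/def2-TZVP//B3LYP-D3(BJ)/def2-SVP in the gas phase and a barrier is counted from the separated molecules, unless something else is named. How high are the four barriers? The blind forecast that the barriers would rise in the order the ethoxy member, the methoxy member, the methyl member and the isopropyl member does not hold: in rising order of the barrier in electronic energy above the separated molecules at ωB97M-V/def2-TZVP//B3LYP-D3(BJ)/def2-SVP in the gas phase: the methoxy member, 18.9 kcal/mol, and the isopropyl member, 19.1 kcal/mol, about the same; the methyl member, 20.2 kcal/mol, and the ethoxy member, 20.3 kcal/mol, about the same. The spread comes to a range of 1.4 kcal/mol between the lowest and the highest value of the barrier in electronic energy above the separated molecules at ωB97M-V/def2-TZVP//B3LYP-D3(BJ)/def2-SVP in the gas phase in the series. Beside it stands a range of 1.1 kcal/mol between the lowest and the highest value of the barrier in electronic energy above the separated molecules at B3LYP-D3(BJ)/def2-SVP in the gas phase in the series.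

What do the transition states look like? In all four the reacting atoms form a ring of five atoms. By bond order is meant the Wiberg bond order in the IAO basis, at B3LYP-D3(BJ)/def2-SVP. The transition state is early in all four members. How far have the two forming bonds come? With oxygen on C5, the two forming bonds have made 26% of their change in bond order on average at the transition state of the ethoxy member, and the two forming bonds have made 26% of their change in bond order on average at the transition state of the methoxy member. With carbon on C5, the two forming bonds have made 28% of their change in bond order on average at the transition state of the methyl member, and the two forming bonds have made 28% of their change in bond order on average at the transition state of the isopropyl member. And how evenly do the two bonds change? The pair with oxygen on C5 shows a synchronicity of 0.85 at the transition state of the ethoxy member and a synchronicity of 0.93 at the transition state of the methoxy member. The pair with carbon on C5 shows a synchronicity of 0.89 at the transition state of the methyl member and a synchronicity of 0.90 at the transition state of the isopropyl member.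

Now the reaction energies. In rising order of the reaction energy in electronic energy between the separate, relaxed molecules of the two sides at ωB97M-V/def2-TZVP//B3LYP-D3(BJ)/def2-SVP in the gas phase: the methoxy member, -58.5 kcal/mol; the ethoxy member, -57.1 kcal/mol; the isopropyl member, -49.0 kcal/mol; the methyl member, -47.9 kcal/mol. Does the reaction energy go along with the barrier here? Among the four members, in three of the four pairs that differ in both, the lower barrier in electronic energy above the separated molecules at ωB97M-V/def2-TZVP//B3LYP-D3(BJ)/def2-SVP in the gas phase goes with the lower reaction energy between the separate, relaxed molecules of the two sides, in the other one with the higher.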